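In `C1[C@@H]2[C@H]1[O:8][CH2:6][O:4]2>>C1[C@@H]2[C@H]1[O+:8]=[C-:6][O:4]2.[H][H]` the bond to be made is H6a-H6b, and the bonds to be broken are C6-H6a and C6-H6b. The bonds that change in this step: a hydrogen-hydrogen bond forms, two carbon-hydrogen bonds break and a carbon-oxygen single bond becomes a double bond; the members of its class, steps that start from one molecule, drawn from two public data sets and recomputed here, share this pattern. Membership goes by the changing bonds and by which of them share an atom, not by what else the molecule bears; the largest member has 8 non-hydrogen atoms.

The reactant, `[CH2:6]1[O:8][C@H]2C[C@H]2[O:4]1`, has six non-hydrogen atoms in two rings: a cyclopropane ring of three carbons, fused along one carbon-carbon bond to a five-membered ring. The two carbons shared by the rings each carry one hydrogen and one ring oxygen, O8 on one and O4 on the other. The third cyclopropane carbon is a methylene carbon with two hydrogens. O8 and O4 are bridged by C6, a second methylene carbon, which carries H6a and H6b. The five-membered ring therefore runs O8, C6, O4 and the two shared carbons. C6 is the one carbon in the molecule bonded to two oxygens, and all the bonds named above meet at it or at its two hydrogens. At the saddle point H6a, H6b and C6 form a three-membered ring, and O8 and O4 lie outside it. H6a and H6b end up as molecular hydrogen, `[H][H]`. In the other product, `[C-:6]1=[O+:8][C@H]2C[C@H]2[O:4]1`, O8-C6 rises to a double bond, O8 bears a formal positive charge, and C6 bears a formal negative charge and no hydrogen.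

Measured from the minimum at the reactant end of the path, the two barriers share one level, B3LYP-D3(BJ)/def2-SVP, which also gave geometries and harmonic frequencies; the gas counts as ideal, 1 atm, 298.15 K; in this class one molecule passes through the saddle point. Three terms lead from the electronic barrier to the free energy of activation: zero-point energy, thermal enthalpy, and minus the temperature times the entropy, each as a change. This step's barrier goes from 79.8 kcal/mol in electronic energy to 73.7 kcal/mol in free energy: by -6.1 kcal/mol. A lone molecule gives up neither its translation nor much of its rotation on the way up, so the entropy term stays small: -0.1 kcal/mol. 64 of this class's steps give a median correction of -6.5 kcal/mol; their middle four fifths span -7.2 kcal/mol to -6.1 kcal/mol; the step told here lies at the upper end of that range. An estimate for a further step of the class: its electronic barrier with 6.5 kcal/mol taken off, give or take 0.7 kcal/mol; at least four counted steps in five bear that out. Tried on this step: 79.8 kcal/mol with 6.5 kcal/mol taken off comes to 73.3 kcal/mol; the calculation gives 73.7 kcal/mol: 0.4 kcal/mol off, inside the margin.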